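Which bonds have to be made and broken in `CS[C:7](=[S:2])[O:5][CH2:6][CH:3]1CCCC1>>CS[C:7]([SH:2])=[O:5].C1CC[C:3](=[CH2:6])C1`?

As drawn, from left to right, this step is a Chugaev elimination.

H3-S2 forms, and it is the one new bond between atoms that share none in the reactant. H3-C3 breaks and C6-O5 breaks. Three further bonds stay in place and change their order: C3-C6 rises to a double bond, O5-C7 rises to a double bond, and C7-S2 drops to a single bond.

What molecule carries these atoms? The reactant `CS[C:7](=[S:2])[O:5][CH2:6][CH:3]1CCCC1` is a dithiocarbonate ester. Its central carbon, C7, has three neighbours: the terminal thione sulfur S2, the oxygen O5 and the sulfur of a methylthio group. O5 has two neighbours, C7 and the methylene carbon C6. C6 bears two hydrogens and is attached to C3. C3 belongs to a saturated carbocycle of five atoms, and H3 is the one hydrogen it carries.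

Which atoms stand by? The methylthio group stays on C7 on both sides of the arrow. The four ring carbons other than C3 keep their bonds, and the two hydrogens on C6 stay there.

Where does H3 go? It passes from C3 to S2, the two ends of the chain C3, C6, O5, C7, S2. At the saddle point the reacting atoms form a ring of six atoms: C3, C6, O5, C7, S2 and H3.

What comes out? One molecule becomes two. The hydrocarbon `[CH2:6]=[C:3]1CCCC1` is methylenecyclopentane: the five-membered ring now bears C6 as an exocyclic methylene group, double-bonded to C3. The other product, `CS[C:7](=[O:5])[SH:2]`, has a carbonyl oxygen O5 on C7, a thiol sulfur S2 bearing the former H3, and the methylthio group.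

Both barriers count from the reactant at its lowest located minimum, at B3LYP-D3(BJ)/def2-SVP, with geometries and harmonic frequencies of that level, as an ideal gas at 298.15 K and 1 atm; in this class one molecule passes through the saddle point. A Gibbs free energy of activation adds to the electronic barrier the changes in zero-point energy, thermal enthalpy and, times minus the temperature, entropy. The barrier goes from 37.6 kcal/mol in electronic energy to 33.7 kcal/mol in free energy: by -3.9 kcal/mol. Over 109 counted reactions of the class: a median of -4.8 kcal/mol, -5.9 kcal/mol to -3.2 kcal/mol for four in five; here it lies inside that range. Among these reactions a correction of -4.8 kcal/mol brought the electronic barrier to the one in free energy, within a margin of 1.6 kcal/mol, in at least four cases in five. 37.6 kcal/mol less 4.8 kcal/mol leaves 32.8 kcal/mol; computed: 33.7 kcal/mol; the gap, 0.9 kcal/mol, lies inside the margin.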